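The forecaster could see the drawn structures and the bonds that change, but it could see no number from the calculation. The step in front of it was this one: `C[C:4](C)=[CH:9]C1OCCO1.C[C:5](=[O:7])[O:3][OH:6]>>C[C:4]1(C)[C@@H:9](C2OCCO2)[O:6]1.C[C:5]([OH:7])=[O:3]`. As drawn, from left to right, this step is an epoxidation of an alkene by a peracid (the Prilezhaev reaction). Partner A is `C[C:4](C)=[CH:9]C1OCCO1`, which bears C4 and C9, and partner B is `C[C:5](=[O:7])[O:3][OH:6]`, which bears O3, C5, O6, O7 and H6.

Reading the drawing, C4 and C9 are joined by the double bond. C4 carries two methyl groups, and C9 carries a ring with two oxygens. On the other partner, C5 bears O7 as its carbonyl oxygen and O3 as the link to O6, and H6 sits on O6. In the products, O6 is bonded to both C4 and C9, the former H6 sits on O7, and O6-O3 is gone. C4-C9 drops to a single bond, O3-C5 rises to a double bond and C5-O7 drops to a single bond.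

The forecaster reasoned that the two methyl groups would make the double bond a good nucleophile toward the oxygen. It thought that the ring on C9 would partly offset that push. The forecaster judged that the methyl groups should outweigh the ring in setting the barrier. The forecaster argued that the step should give off a great deal of energy because two strong carbon-oxygen bonds would replace a weak oxygen-oxygen bond. It concluded that the transition state should come early. At such a point the proton should have hardly moved. H6 would stay on O6 at close to a normal hydroxyl length, and its contact with O7 would still be long.

Now for the optimised structures, beginning with the proton. The calculation has O6-H6 measuring 0.99 Å at the reactant end of the path, against O6-H6 measuring 1.00 Å at the transition state. The forecast of 1.01 Å for O6-H6 turned out 0.01 Å too long, which counts as a hit. On the receiving side, the structures show H6-O7 measuring 0.99 Å at the product end of the path, against H6-O7 measuring 1.72 Å at the transition state. The forecast of 1.75 Å for H6-O7 turned out 0.03 Å too long, which counts as a hit.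

The heavy atoms come next. The peroxide link shows O6-O3 measuring 1.43 Å at the reactant end of the path, against O6-O3 measuring 1.83 Å at the transition state. At the alkene, C9-O6 at the transition state, 2.02 Å, is shorter than C4-O6, 2.24 Å. The saddle point has a single imaginary frequency of 387i cm-1. Of the stretching of the several forming and breaking bonds in the imaginary mode, C9-O6 makes up 40%, and of the stretching of the several forming and breaking bonds in the imaginary mode, O6-O3 makes up 34%. Along the path the bonds change in one stage.

How far has each bond come? Bond orders are Wiberg bond orders in the IAO basis and charges are IAO charges, at B3LYP-D3(BJ)/def2-SVP. The alkene bond stands with C4-C9 with a bond order of 1.48 at the transition state. Around the acid carbon the structure has O3-C5 with a bond order of 1.31 and C5-O7 with a bond order of 1.59. O6-O3 stands at 47% of its change in bond order, and C9-O6 stands at 35% of its change in bond order. C4-O6 stands at 24% of its change in bond order, and H6-O7 stands at 16% of its change in bond order. O6-H6 stands at 1% of its change in bond order. The several forming and breaking bonds have made 25% of their change in bond order on average. The blind forecast that the transition state would be early holds: the transition state is early.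

Now the energies. The setting, unless another is named: electronic energy, ωB97M-V/def2-TZVP//B3LYP-D3(BJ)/def2-SVP, the gas phase, with a barrier measured from the separated molecules. For the step as a whole the calculation gives a reaction energy that comes to -53.2 kcal/mol in electronic energy between the separate, relaxed molecules of the two sides at ωB97M-V/def2-TZVP//B3LYP-D3(BJ)/def2-SVP in the gas phase. The climb can be split between the two partners. The 2.7 kcal/mol of electronic energy to distort partner A, the 25.6 kcal/mol of electronic energy to distort partner B and the electronic interaction energy of -23.5 kcal/mol between them add up to the barrier of 4.8 kcal/mol in electronic energy above the separated molecules at B3LYP-D3(BJ)/def2-SVP in the gas phase. The saddle point stands at a 19.2 kcal/mol barrier in electronic energy above the separated molecules at ωB97M-V/def2-TZVP//B3LYP-D3(BJ)/def2-SVP in the gas phase. The blind forecast of 14.0 kcal/mol for the barrier in electronic energy above the separated molecules at ωB97M-V/def2-TZVP//B3LYP-D3(BJ)/def2-SVP in the gas phase turned out 5.2 kcal/mol too low.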